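How much of the new ring has been built by the time this step reaches its saddle point?

The reaction as drawn is `c1csc([C:3]#[N+:9][O-:1])c1.CCOC(=O)[C:7]#[CH:4]>>CCOC(=O)[c:7]1[o:1][n:9][c:3](-c2cccs2)[cH:4]1`. The step drawn here, read from left to right, is a 1,3-dipolar cycloaddition of a nitrile oxide to an alkyne. Partner A is `[O-:1][N+:9]#[C:3]c1cccs1`, which bears O1, C3 and N9, and partner B is `[CH:4]#[C:7]C(=O)OCC`, which bears C4 and C7.

Which bonds have to change? Two bonds form, C3-C4 and O1-C7, and they close the ring of the product, which has five atoms: O1, N9, C3, C4 and C7. C3-N9 and C4-C7 are drawn as triple bonds in the partners and as ring bonds in the product.

Which groups stand on the reacting atoms? In partner A, N9 carries the formal plus charge and O1 the formal minus charge, and the thiophene ring hangs on C3. In partner B, C7 bears the ethyl ester group and C4 bears a hydrogen. Both groups stay in place on the new ring.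

How long are the forming bonds at the saddle point? There the reacting atoms form a ring of five atoms. The optimised structure has lengths of 2.15 Å for C3-C4 and 2.40 Å for O1-C7 at the transition state. The finished ring has C3-C4 at 1.43 Å at the product end of the path and O1-C7 at 1.35 Å.

From here on, the charges are IAO charges and the bond orders are of Wiberg's kind, in the IAO basis, at B3LYP-D3(BJ)/def2-SVP. How far has each forming bond come? The bond order of C3-C4 at the transition state, 0.29, is larger than that of O1-C7, 0.17. C3-C4 has made 24% of its change in bond order at the transition state, and O1-C7 has made 15% of its change in bond order. The two forming bonds have made 19% of their change in bond order on average.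

Do the two new bonds keep pace along the way? Along the path O1-C7 lags behind C3-C4. The saddle point carries a synchronicity of 0.76 at the transition state.

And the bonds already present in the partners? The calculation assigns a bond order of 1.45 for N9-O1 at the transition state, a bond order of 2.03 for C3-N9 and a bond order of 2.57 for C4-C7.

Where does this structure lie between the reactants and the product, and is there any intermediate on the way? The saddle point is early, and the path has a single stage.

Which partner gives electrons? Partner A has given up 0.04 e of charge at the transition state, and partner B has taken up 0.04 e of charge at the transition state. Which pairing of frontier orbitals stands closer in energy? The gap from the HOMO of partner B to the LUMO of partner A at B3LYP-D3(BJ)/def2-SVP, 6.1 eV, is larger than the gap from the HOMO of partner A to the LUMO of partner B at B3LYP-D3(BJ)/def2-SVP, 5.0 eV.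

Now the energies. For these, here the level is ωB97M-V/def2-TZVP//B3LYP-D3(BJ)/def2-SVP in the gas phase, energies are told in electronic energy and a barrier is measured from the complex of the two partners, save where something else is named. How high is the saddle point? The climb comes out as a barrier that comes to 18.1 kcal/mol above the complex of the two partners, in electronic energy at ωB97M-V/def2-TZVP//B3LYP-D3(BJ)/def2-SVP in the gas phase.

And where does the step end? The ring closure brings a reaction energy that comes to -82.3 kcal/mol between the minima at the two ends of the path, in electronic energy at ωB97M-V/def2-TZVP//B3LYP-D3(BJ)/def2-SVP in the gas phase.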